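As drawn, `Fc1cc(F)cc([C:9]2=[CH:2][CH2:6][N:5]=[N:7][CH2:8]2)c1>>Fc1cc(F)cc([C:9]([CH:2]=[CH2:6])=[CH2:8])c1.[N:5]#[N:7]`: C6 and C8 are methylene carbons, each with two hydrogens and each bonded to one atom of the nitrogen pair, C6 to N5 and C8 to N7. Next to C8 stands C9, which carries the aryl group, a benzene ring with two fluorine atoms, each meta to C9. Next to C6 stands C2, with one hydrogen and no other substituent.

As drawn, from left to right, this step is a retro-Diels-Alder loss of dinitrogen from a 3,6-dihydropyridazine to a diene.

The reactant is one molecule, a six-membered ring of four carbons and two nitrogens with the aryl group as its substituent. Inside that ring the drawing has two double bonds, one between the carbons C9 and C2, one between N5 and N7. The product side holds two molecules: dinitrogen, `[N:5]#[N:7]`, made of N5 and N7, and the open-chain diene `[CH2:6]=[CH:2][C:9](=[CH2:8])c1cc(F)cc(F)c1`, whose carbon chain runs C8, C9, C2, C6. Two bonds break, C6-N5 and C8-N7. No pair of atoms that is apart in the reactant is bonded in the products. C6-C2 rises to a double bond, C9-C8 rises to a double bond, and C2-C9 drops to a single bond. N7-N5, double in the ring, is a triple bond in dinitrogen.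

Reaction energies are differences between the separate, relaxed molecules of the two sides; one set of geometries, optimised at B3LYP-D3(BJ)/def2-SVP, serves both levels; the energies are electronic, in the gas phase. This step's reaction energy reads -29.7 kcal/mol at B3LYP-D3(BJ)/def2-SVP and -35.5 kcal/mol at ωB97M-V/def2-TZVP, a shift of -5.8 kcal/mol. In this class, with 345 steps counted, the median shift is -5.0 kcal/mol, with eight of ten between -6.5 kcal/mol and -3.4 kcal/mol; this step, one of those counted, lies inside that span. Given a further step of the class, the class's rule gives its reaction energy at ωB97M-V/def2-TZVP as the one at B3LYP-D3(BJ)/def2-SVP less 5.0 kcal/mol; the margin is 1.6 kcal/mol, as far as that span reaches from the median; that margin is on the change of level alone. On this step: -29.7 kcal/mol less 5.0 kcal/mol gives -34.7 kcal/mol; the calculation at ωB97M-V/def2-TZVP has -35.5 kcal/mol, a gap of 0.8 kcal/mol, inside the margin.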